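`Cl[C:3](=[CH:10]/[CH:2]=[CH2:7])/[CH:11]=[CH:1]\[CH3:5]`

C5 is a methyl carbon at one end of the chain, C7 a methylene end at the other, and the chlorine sits on C3, the middle carbon of the seven-carbon chain. The whole step is `Cl[C:3](=[CH:10]/[CH:2]=[CH2:7])/[CH:11]=[CH:1]\[CH3:5]>>Cl[C:3](/[CH:10]=[CH:2]\[CH3:7])=[CH:11]/[CH:1]=[CH2:5]`. H5 moves between the two ends: the H5-C5 bond breaks and the H5-C7 bond forms. C5-C1, C11-C3 and C10-C2 each rise to a double bond, while C1-C11, C3-C10 and C2-C7 each drop to a single bond. As drawn, both sides have the plain structure `C=C/C=C(Cl)\C=C/C`, with methyl and methylene ends exchanged.

The forecaster pictured the triene coiling into a shallow helix, with the hydrogen leaving one face at C5 and arriving at the opposite face at C7. The forecaster reasoned that the reactant should already bring the two ends close. It argued that the chlorine should perturb the delocalized transition state only slightly. The forecaster concluded that the two sides should be the same molecule, so the step should be thermoneutral.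

Now the energies. Energies are given in electronic energy at ωB97M-V/def2-TZVP//B3LYP-D3(BJ)/def2-SVP in the gas phase, unless something else is named, and a barrier is counted from the reactant at its lowest located minimum. Starting from the bare electronic energy, the calculation finds a barrier in electronic energy above the reactant at its lowest located minimum at ωB97M-V/def2-TZVP//B3LYP-D3(BJ)/def2-SVP in the gas phase that comes to 28.0 kcal/mol. On the height of the climb: the blind forecast of 24.0 kcal/mol for the barrier in electronic energy above the reactant at its lowest located minimum at ωB97M-V/def2-TZVP//B3LYP-D3(BJ)/def2-SVP in the gas phase lies 4.0 kcal/mol under the calculated value. The blind forecast of 0.0 kcal/mol for the reaction energy in electronic energy between the separate, relaxed molecules of the two sides at ωB97M-V/def2-TZVP//B3LYP-D3(BJ)/def2-SVP in the gas phase is exactly the calculated value and counts as a hit.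

That is one number for the saddle point, and the other kinds of energy come next. With vibrations at their zero point, the barrier is a barrier in electronic energy with zero-point energy above the reactant at its lowest located minimum at ωB97M-V/def2-TZVP//B3LYP-D3(BJ)/def2-SVP in the gas phase that comes to 25.6 kcal/mol. Seen from the geometry's own level, going from electronic energy to electronic energy with zero-point energy at B3LYP-D3(BJ)/def2-SVP in the gas phase lowers the barrier, counted from the reactant at its lowest located minimum, by 2.3 kcal/mol.

Note to self: the enthalpy of activation is the enthalpy of the saddle point minus the enthalpy of the reactant, thermal terms included. The calculation has a barrier in enthalpy above the reactant at its lowest located minimum at ωB97M-V/def2-TZVP//B3LYP-D3(BJ)/def2-SVP in the gas phase that comes to 24.7 kcal/mol. Again from the geometry's own level, going from electronic energy to enthalpy at B3LYP-D3(BJ)/def2-SVP in the gas phase lowers the barrier, counted from the reactant at its lowest located minimum, by 3.3 kcal/mol.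

Free energy is the next rung, and here the entry is a barrier in free energy (harmonic, 1 atm) above the reactant at its lowest located minimum at ωB97M-V/def2-TZVP//B3LYP-D3(BJ)/def2-SVP in the gas phase that comes to 27.4 kcal/mol. Going from electronic energy to free energy (harmonic, 1 atm) at B3LYP-D3(BJ)/def2-SVP in the gas phase moves the barrier, counted from the reactant at its lowest located minimum, by 0.5 kcal/mol, which counts as about the same. Treating the low modes differently gives a barrier in free energy (low modes after Grimme, 1 atm) above the reactant at its lowest located minimum at ωB97M-V/def2-TZVP//B3LYP-D3(BJ)/def2-SVP in the gas phase that comes to 27.2 kcal/mol. The standard state is the remaining switch, with a barrier in free energy (harmonic, 1 M) above the reactant at its lowest located minimum at ωB97M-V/def2-TZVP//B3LYP-D3(BJ)/def2-SVP in the gas phase that comes to 27.4 kcal/mol and, for the low-mode treatment, a barrier in free energy (low modes after Grimme, 1 M) above the reactant at its lowest located minimum at ωB97M-V/def2-TZVP//B3LYP-D3(BJ)/def2-SVP in the gas phase that comes to 27.2 kcal/mol.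

Then the level question, with the geometries kept. The barrier in electronic energy above the reactant at its lowest located minimum in the gas phase, always with the saddle point and the minima on both sides as optimised at B3LYP-D3(BJ)/def2-SVP, comes to 20.4 kcal/mol at B3LYP-D3(BJ)/def2-SVP, 21.8 kcal/mol at B3LYP-D3(BJ)/6-31G(d), 18.9 kcal/mol at PBE0-D3(BJ)/def2-SVP, 25.8 kcal/mol at ωB97X-D/def2-TZVP and 28.0 kcal/mol at ωB97M-V/def2-TZVP. Going through the shifts one by one, set against B3LYP-D3(BJ)/def2-SVP, B3LYP-D3(BJ)/6-31G(d)//B3LYP-D3(BJ)/def2-SVP raises the barrier, counted from the reactant at its lowest located minimum, by 1.4 kcal/mol, both in electronic energy in the gas phase. Next, set against B3LYP-D3(BJ)/def2-SVP, PBE0-D3(BJ)/def2-SVP//B3LYP-D3(BJ)/def2-SVP lowers the barrier, counted from the reactant at its lowest located minimum, by 1.6 kcal/mol, both in electronic energy in the gas phase. And finally, set against B3LYP-D3(BJ)/def2-SVP, ωB97X-D/def2-TZVP//B3LYP-D3(BJ)/def2-SVP raises the barrier, counted from the reactant at its lowest located minimum, by 5.3 kcal/mol, both in electronic energy in the gas phase.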